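What the forecaster could see: the drawn structures, the bonds that change, and what was asked. What it could not see: any number from the calculation.

The reaction as drawn: `O=S(c1c2c(cccc2)[nH]c1)(=O)c1[c:5]([O-:6])cccc1.[CH3:1][Cl:4]>>c1c2c([nH]cc2S(c2[c:5]([O:6][CH3:1])cccc2)(=O)=O)ccc1.[Cl-:4]`

Reading the drawing, O6 carries the negative charge and is bonded to C5 of a benzene ring. The ring carbon next to C5 bears the sulfonyl group, and the sulfur of that group is joined to a second ring system. In the chloromethane, C1 carries three hydrogens and Cl4. Two bonds change as drawn: O6-C1 forms and C1-Cl4 breaks.

The change drawn is a displacement of halide from an alkyl halide by an aryloxide.

The forecaster reasoned that O6 was a much weakened nucleophile. It reasoned that the charge on O6 would spread into the ring and that the sulfonyl group would withdraw more of it. The forecaster reasoned that the ring system on sulfur would add polarizability and stabilize the charge further. It reasoned that O6 would have to give up part of that stabilization at the transition state, so the barrier should lie well above that of a simple alkoxide. The neighbouring sulfonyl group was expected to cost only a little at a small methyl carbon.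

For the geometry, the forecaster reasoned that a weak nucleophile and a less exothermic reaction should mean a fairly late transition state. The bond to chlorine should be clearly stretched there. The forming bond from O6 to C1 should stay well beyond a finished ether bond.

On to the calculation.

Both energies and geometries were taken from the neural network potential OrbMol v2.

Energies are gas-phase free energy (low modes after Grimme, at 298 K and 1 atm), counted from the complex of both partners, where nothing else is named.

How high is the step? The computation yields a barrier of 18.1 kcal/mol. The blind forecast of 20.0 kcal/mol for the barrier lies 1.9 kcal/mol over the calculated value. A single starting conformer lies behind the barrier.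

Next, the saddle point itself. GFN2-xTB supplied charges and Wiberg bond orders. The angle around C1 comes out as O6-C1-Cl4 at 170° at the transition state. As for the two partners, the substrate has given up charge at the saddle point, and the chloromethane has taken up charge at the saddle point. The bonds around the reacting oxygen and carbon show a bond order of 0.36 for O6-C1 at the saddle point, a bond order of 0.50 for C1-Cl4 and a bond order of 1.31 for C5-O6.

Now the lengths, one bond at a time. The two pictures for the new ether bond show O6-C1 measuring 1.43 Å at the path's end and an O6-C1 distance of 2.01 Å in the transition structure. The guess of 1.93 Å for O6-C1 is 0.08 Å shorter than the calculated value.

For the bond to chlorine, the reactant side has C1-Cl4 at 1.80 Å in the path's first minimum and the saddle point has C1-Cl4 measuring 2.25 Å in the transition structure. The forecast of 2.20 Å for C1-Cl4 is 0.05 Å shorter than the calculated value. The potential was built to copy ωB97M-V with def2-TZVPD.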